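Both paths start from the same two molecules, `CC[C:6]#[N+:5][CH2-:1]` and `CC(C)(C)[C:2]#[CH:4]`. Read the drawing of the nitrogen compound from one end: a methylene carbon, C1, with a formal negative charge, sits on N5, which holds a formal positive charge and is triple-bonded to C6, and C6 carries the ethyl group. The alkyne has a tert-butyl group on C2 and a hydrogen on C4. Both paths make two new carbon-carbon bonds, both use C1 and C6 on one side and C2 and C4 on the other, and both close a five-membered ring that holds the nitrogen. In both drawn products the old triple bond between C2 and C4 has become a double bond, and the carbon-nitrogen triple bond has become a double bond too.

The fork is a matter of which end meets which. There are two ways to line the molecules up, and they give two isomers. In `CC[C:6]#[N+:5][CH2-:1].CC(C)(C)[C:2]#[CH:4]>>CC[C:6]1=[N:5][CH2:1][CH:4]=[C:2]1C(C)(C)C`, C6-C2 forms and C1-C4 forms: the carbon with the ethyl group meets the carbon with the tert-butyl group. This is the substituted carbon at substituted carbon path, and its product `CCC1=NCC=C1C(C)(C)C` has those two groups on neighbouring ring carbons. In `CC[C:6]#[N+:5][CH2-:1].CC(C)(C)[C:2]#[CH:4]>>CC[C:6]1=[N:5][CH2:1][C:2](C(C)(C)C)=[CH:4]1`, C6-C4 forms and C1-C2 forms. This is the substituted carbon at unsubstituted carbon path, and in its product `CC[C:6]1=[N:5][CH2:1][C:2](C(C)(C)C)=[CH:4]1` the tert-butyl group stands on the ring carbon next to the methylene, with C4 and its hydrogen between that carbon and C6.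

A chemist looking at these two drawings has a short list of questions. How close are the new bonds at each transition state? Does one new bond run ahead of the other in either path? How high is each barrier? And how does charge sit on the reacting carbons when the two paths are set side by side?

At the transition state of each path, which of the two new contacts is the shorter? In the calculation, C1-C4 at the transition state of the substituted carbon at substituted carbon path, 2.41 Å, is shorter than C6-C2, 2.56 Å. The other path gives its own answer: C6-C4 at the transition state of the substituted carbon at unsubstituted carbon path, 2.40 Å, is shorter than C1-C2, 2.67 Å.

Do those distances mean that one bond has come further than the other? That calls for a word on terms: by bond order is meant the Wiberg bond order in the IAO basis, by charge the IAO charge, at B3LYP-D3(BJ)/def2-SVP. With that in hand, C1-C4 and C6-C2 are about equally far along at the transition state of the substituted carbon at substituted carbon path. Likewise, at the transition state of the substituted carbon at unsubstituted carbon path, C6-C4 and C1-C2 are about equally far along. And where on the road from molecules to ring do these structures stand? The transition state is early in both paths.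

Now for the heights of the two passes. Unless something else is named, barriers are counted from the separated molecules and given in electronic energy, in the gas phase, at ωB97M-V/def2-TZVP//B3LYP-D3(BJ)/def2-SVP. From the substituted carbon at substituted carbon path to the substituted carbon at unsubstituted carbon path the barrier in electronic energy above the separated molecules at ωB97M-V/def2-TZVP//B3LYP-D3(BJ)/def2-SVP in the gas phase goes up by 1.9 kcal/mol, from 8.2 kcal/mol to 10.1 kcal/mol. On these numbers, the substituted carbon at substituted carbon path is favoured over the substituted carbon at unsubstituted carbon path, of the paths computed. A second pair of barriers stands beside these: the barrier in electronic energy above the separated molecules at B3LYP-D3(BJ)/def2-SVP in the gas phase on the substituted carbon at substituted carbon path, 6.0 kcal/mol, is lower than that on the substituted carbon at unsubstituted carbon path, 7.3 kcal/mol.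

What about the two rings themselves? The reaction energy in electronic energy between the separate, relaxed molecules of the two sides at ωB97M-V/def2-TZVP//B3LYP-D3(BJ)/def2-SVP in the gas phase on the substituted carbon at unsubstituted carbon path, -96.5 kcal/mol, is lower than that on the substituted carbon at substituted carbon path, -94.0 kcal/mol.

Back at the transition states, the charges set the two paths apart atom by atom. Start with C6, the carbon carrying the ethyl group: the charge on C6 at the transition state of the substituted carbon at substituted carbon path, 0.01 e, is more negative than that at the transition state of the substituted carbon at unsubstituted carbon path, 0.05 e. The two alkyne carbons come next. One structure has -0.06 e on C2 at the transition state of the substituted carbon at substituted carbon path and -0.27 e on C4. The other has -0.08 e on C2 at the transition state of the substituted carbon at unsubstituted carbon path and -0.25 e on C4. That leaves C1, the methylene end: the charge on C1 at the transition state of the substituted carbon at unsubstituted carbon path, -0.27 e, is more negative than that at the transition state of the substituted carbon at substituted carbon path, -0.23 e.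

Does the charge on C1 at the transition state go along with the barrier here?

In this pair the lower barrier in electronic energy above the separated molecules at ωB97M-V/def2-TZVP//B3LYP-D3(BJ)/def2-SVP in the gas phase goes with the less negative charge on C1 at the transition state.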